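`O=[C:1]1[O:5][CH2:8][CH:7]=[CH:4][C@H:3]1C(F)F>>O=[C:1]=[O:5].FC(F)/[CH:3]=[CH:4]\[CH:7]=[CH2:8]`

`O=[C:1]1[O:5][CH2:8][CH:7]=[CH:4][C@@H:3]1C1CCCC1>>O=[C:1]=[O:5].C1CCC(/[CH:3]=[CH:4]\[CH:7]=[CH2:8])C1`

One class holds both reactions shown: taken from left to right as drawn, either one is a retro-hetero-Diels-Alder loss of carbon dioxide from a 3,6-dihydro-2-pyranone to a diene.

Single change between the two structures: the group on C3, difluoromethyl in the difluoromethyl member, cyclopentyl in the cyclopentyl member. Left-hand side of each reaction: one molecule, a six-membered ring with one oxygen atom in it, a carbonyl group and one carbon-carbon double bond. Right-hand side: two molecules, carbon dioxide and an open-chain diene. Ring atoms by label: C1 is the carbonyl carbon, O5 the ring oxygen, C8 the methylene carbon bonded to O5, C7 and C4 the two carbons of the ring double bond, and C3 the ring carbon between C4 and C1. The bond changes are the same in both members. C3-C1 and C8-O5 break. O5-C1 rises to a double bond, and C1 and O5 end up in carbon dioxide. C3-C4 and C7-C8 each rise to a double bond, and C4-C7 drops to a single bond. So the diene runs C3, C4, C7, C8, with C8 as a methylene end. The changed group sits directly on C3, an atom whose bonds change: on the left-hand side C3 is a ring carbon, on the right-hand side the end carbon of the diene opposite C8.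

For both members the reaction energy is taken between the separate, relaxed molecules of the two sides, right-hand side less left-hand side; reactants and products keep the structures optimised at B3LYP-D3(BJ)/def2-SVP, where their harmonic frequencies are computed as well; the reaction energies compared come from the single level B3LYP-D3(BJ)/def2-SVP, for the gas phase; reaction energies are ranked with their signs, the more negative being the lower, and not ranked at 1.0 kcal/mol or less apart; the zero-point-corrected energy of a molecule is its electronic energy together with what its harmonic vibrations hold at absolute zero.

The difluoromethyl member's reaction energy in electronic energy amounts to 3.4 kcal/mol, the cyclopentyl member's to 0.8 kcal/mol; the cyclopentyl member's reaction energy is the lower of the two, by 2.6 kcal/mol.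

In the zero-point-corrected energy the difluoromethyl member shows a reaction energy of -0.3 kcal/mol, the cyclopentyl member one of -3.1 kcal/mol; the two differ by 2.8 kcal/mol, with the cyclopentyl member the lower.

Subtracting the difluoromethyl member's reaction energy from the cyclopentyl member's gives the energy of a formal exchange: the cyclopentyl member's reaction forwards, the difluoromethyl member's backwards.

The difluoromethyl member's reaction energy shifts by -3.7 kcal/mol between electronic energy and the zero-point-corrected energy; the cyclopentyl member's shifts by -3.9 kcal/mol; the difference reads -2.6 kcal/mol in electronic energy and -2.8 kcal/mol in the zero-point-corrected energy and so changes by 0.2 kcal/mol.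

Within the class (300 counted pairs from 247 reactions), the median shift of a reaction energy is 3.7 kcal/mol in size, the median change of a difference 0.1 kcal/mol; eight in ten differences change by 0.3 kcal/mol or less; a lower member is named in electronic energy in 215 pairs; in the zero-point-corrected energy that member stays lower in 206, gives way in none, and the call is too close in 9; this pair is part of that count.

Looking ahead to the next pair of this class, take the difference in the zero-point-corrected energy to be its value in electronic energy: within 0.3 kcal/mol of that value eight times out of ten; of the 215 ranked pairs the ranking survives in 206; one reaction energy alone shifts by 3.7 kcal/mol in the median, at least double the 0.1 kcal/mol of a difference; what is measured is the change of the kind of energy, not the error of the harmonic treatment.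

This pair's own difference changes by 0.2 kcal/mol between the two settings, within the rule's 0.3 kcal/mol; and the cyclopentyl member keeps the lower reaction energy from electronic energy to the zero-point-corrected energy.

How often such an estimate holds was counted on some computed cases of the class; for further cases it may hold less often.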